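Question: which bonds change in the step below, what does its barrier come to in two kinds of calculation, and where does it stand among the steps of its class? In `COC(=O)[C:8]#[N+:7][N-:9]C.C1C[C:5](=[O:1])C1>>COC(=O)[C:8]1=[N:7][N:9](C)[C:5]2(CCC2)[O:1]1` the left-hand molecule carries a methyl ester group on C8 and a methyl group on N9, and N7 stands between them, bonded to C8 and N9 alone. The step drawn here, read from left to right, is a 1,3-dipolar cycloaddition of a nitrile imine to a carbonyl group. The nitrile imine `C[N-:9][N+:7]#[C:8]C(=O)OC` is an open chain built on C8, N7 and N9: C8 is joined to N7 by a triple bond, N7 carries the formal positive charge, and N9, joined to N7 by a single bond, carries the formal negative charge. Its partner `[O:1]=[C:5]1CCC1` is a ketone in a four-membered ring of carbon atoms: C5 is the carbonyl carbon, O1 sits on it by a double bond, and two ring methylene groups flank C5. Two new bonds form: C8-O1 joins the ester-bearing end of the chain to the carbonyl oxygen, and N9-C5 joins the methyl-bearing end to the carbonyl carbon. O1-C5 drops to a single bond. C8-N7 is drawn as a triple bond on the left and as a double bond on the right. At the saddle point the reacting atoms C8, N7, N9, C5 and O1 form a ring of five atoms. The product `COC(=O)[C:8]1=[N:7][N:9](C)[C:5]2(CCC2)[O:1]1` holds a new five-membered ring of O1, C8, N7, N9 and C5, with its formal charges gone; C5 is a spiro centre shared with the four-membered ring, C8 bears the ester group and O1, and N9 keeps its methyl group and bears C5. On geometries from B3LYP-D3(BJ)/def2-SVP throughout: electronic energies in the gas phase, with barriers from the separated molecules. From B3LYP/def2-SVP to B3LYP-D3(BJ)/def2-SVP this step's barrier goes from 12.6 kcal/mol to 5.9 kcal/mol: by -6.7 kcal/mol. For that change the class's median is -6.7 kcal/mol over 39 steps computed alike; eight of ten lie between -8.2 kcal/mol and -4.3 kcal/mol; this step lies inside that span. Add the class's median to a barrier at B3LYP/def2-SVP: in eight of ten or more of these steps the sum lay within 2.4 kcal/mol of the barrier at B3LYP-D3(BJ)/def2-SVP; on a next step of the class allow for as much. For this step too the sum came within the allowance: 5.9 kcal/mol, 0.0 kcal/mol from its barrier at B3LYP-D3(BJ)/def2-SVP; without the median added the miss is 6.7 kcal/mol; this step is one of the 39 steps counted.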